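Start with what sits at the reacting atoms in `C/[CH:9]=[N+:4](/C)[O-:6].COC(=O)[C:2]#[N:1]>>COC(=O)[C:2]1=[N:1][C@H:9](C)[N:4](C)[O:6]1`. In `C/[CH:9]=[N+:4](/C)[O-:6]`, C9 carries a methyl group and a hydrogen, N4 carries the other methyl group and the formal positive charge, and O6, bonded to N4, has the formal negative charge. In `COC(=O)[C:2]#[N:1]`, C2 carries the methyl ester group directly and is triple-bonded to N1, a terminal nitrogen with no substituent. The step drawn here, read from left to right, is a 1,3-dipolar cycloaddition of a nitrone to a cyano group. Note for later: C9, N4 and O6 are the three-atom unit that reacts, and C2 and N1 are the two-atom unit. N1 is the end of the cyano group that bonds to C9, and C2 is the end that bonds to O6. Two bonds form: C9-N1 and O6-C2. C9-N4 drops to a single bond, and N1-C2 drops to a double bond. That gives `COC(=O)[C:2]1=[N:1][C@H:9](C)[N:4](C)[O:6]1`, a five-membered ring of C2, N1, C9, N4 and O6 with no formal charges left. C9 comes out as a stereocentre as drawn. As its zero a barrier has the separated molecules; no structure was relaxed in a solvent model: each such model acts on the gas-phase geometries as they are; barriers are told in electronic energy, at B3LYP-D3(BJ)/def2-SVP. For this step the calculation gives a barrier of 5.9 kcal/mol in the gas phase and of 7.5 kcal/mol in a conductor-like polarizable continuum model of toluene, a shift of +1.6 kcal/mol with the change of medium. Looking at all 56 counted steps of this class, the barrier shifts by a median of +2.2 kcal/mol, in eight of ten steps by +0.9 kcal/mol to +3.3 kcal/mol; this step belongs to those counted and lies within that span. Should a further step of the class come up, add 2.2 kcal/mol to its barrier in the gas phase to estimate the one in the conductor-like model of toluene; that estimate has a margin of 1.3 kcal/mol (so far does the span reach from its median); the margin is as wide as the shift scatters in the class and says nothing of a model's accuracy; more than half of the median shift is margin here (1.3 kcal/mol of 2.2 kcal/mol): the direction carries to a further step, the size much less so. Worked through for this step, 5.9 kcal/mol plus 2.2 kcal/mol equals 8.1 kcal/mol; computed in the conductor-like model of toluene, the barrier is 7.5 kcal/mol, and that leaves 0.6 kcal/mol, inside the margin; without the 2.2 kcal/mol of the rule the gap is 1.6 kcal/mol.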